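`CC(=O)N/[CH:9]=[CH:7]/[O:3][CH2:5]/[CH:2]=[CH:1]/C`

Six atoms make up the ring in which the bonds change: C9, C7, O3, C5, C2 and C1. I walk round it in `CC(=O)N/[CH:9]=[CH:7]/[O:3][CH2:5]/[CH:2]=[CH:1]/C`. C9 carries the nitrogen of the amide group and is double-bonded to C7. C7 holds O3. O3 holds the methylene carbon C5. C5 holds C2, and C2 is double-bonded to C1, which carries the methyl group.

Now I list the changes. C9-C1 forms. O3-C5 breaks. C7-O3 rises to a double bond, and C5-C2 rises to a double bond. C9-C7 drops to a single bond, and C2-C1 drops to a single bond. Written out, the step is `CC(=O)N/[CH:9]=[CH:7]/[O:3][CH2:5]/[CH:2]=[CH:1]/C>>CC(=O)N[C@H:9]([C@H:1](C)[CH:2]=[CH2:5])[CH:7]=[O:3]`. C7 ends up as an aldehyde carbon, and C5 as the end of a terminal alkene.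

Two paths start from this one reactant. Both change the same bonds. They differ by name: boat and chair, after the shape of the ring at the transition state. The boat path ends at `[CH2:5]=[CH:2][C@@H:1](C)[C@H:9]([CH:7]=[O:3])NC(C)=O`. The chair path ends at `[CH2:5]=[CH:2][C@@H:1](C)[C@@H:9]([CH:7]=[O:3])NC(C)=O`. I compare the two drawings. They differ in configuration at C9.

What is open? How long are C9-C1 and O3-C5 at each transition state? How far have they come? How high is each barrier?

I need a measure of progress, and I fix it now: bond orders are Wiberg bond orders in the IAO basis, at B3LYP-D3(BJ)/def2-SVP.

I take the boat path. The optimised structure has 2.54 Å for C9-C1 and 2.10 Å for O3-C5 at the boat transition state. In bond order, the two forming and breaking bonds have made 45% of their change in bond order on average. Which of the two bonds has come further? At the boat transition state, C9-C1 is less advanced than O3-C5.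

Now the chair path, with the same questions. Its optimised structure has 2.46 Å for C9-C1 and 2.05 Å for O3-C5 at the chair transition state. In bond order, the two forming and breaking bonds have made 45% of their change in bond order on average. Which bond has come further here? At the chair transition state, O3-C5 is further along than C9-C1. Where do the two saddle points stand along their paths? The transition state is central in both paths.

Next I want the heights. Unless something else is named, an energy here is an electronic energy at ωB97M-V/def2-TZVP on geometries from B3LYP-D3(BJ)/def2-SVP in the gas phase, and a barrier is counted from the reactant at its lowest located minimum. In the calculation, going from the boat path to the chair path lowers the barrier in electronic energy above the reactant at its lowest located minimum at ωB97M-V/def2-TZVP//B3LYP-D3(BJ)/def2-SVP in the gas phase by 2.2 kcal/mol, from 32.7 kcal/mol to 30.5 kcal/mol. That settles the comparison. The chair path is favoured over the boat path, of the paths computed. I read a second pair of barriers beside these: the barrier in electronic energy above the reactant at its lowest located minimum at B3LYP-D3(BJ)/def2-SVP in the gas phase on the boat path, 25.1 kcal/mol, is higher than that on the chair path, 23.8 kcal/mol. The product side comes next. The reaction energy in electronic energy between the separate, relaxed molecules of the two sides at ωB97M-V/def2-TZVP//B3LYP-D3(BJ)/def2-SVP in the gas phase on the boat path, -19.5 kcal/mol, and that on the chair path, -18.8 kcal/mol, are about the same.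

I go back to the transition states, one question at a time. How much bond order has changed on each path? The mean share of their change in bond order that the two forming and breaking bonds have made at the boat transition state, 45%, and that at the chair transition state, 45%, are about the same. How evenly do the two bonds share the change? The synchronicity at the chair transition state, 0.58, is larger than that at the boat transition state, 0.51. What about the breaking bond? O3-C5 at the chair transition state, 2.05 Å, is shorter than that bond at the boat transition state, 2.10 Å. And the forming bond? C9-C1 at the chair transition state, 2.46 Å, is shorter than that bond at the boat transition state, 2.54 Å. Does the C9-C1 distance at the transition state go along with the barrier?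

In this pair the lower barrier in electronic energy above the reactant at its lowest located minimum at ωB97M-V/def2-TZVP//B3LYP-D3(BJ)/def2-SVP in the gas phase goes with the shorter C9-C1 distance at the transition state.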